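`C/[CH:3]=[CH:4]\N[N:6](C)[C:1](=O)O`

Which bonds between C1, C3, C4 and N6 have to be made and broken in `C/[CH:3]=[CH:4]\N[N:6](C)[C:1](=O)O>>C[C@@H:3]([C:1](=O)O)[C@@H:4]1N[N:6]1C`, and how far is the barrier of this step corrected?

The bonds that change in this step: a carbon-carbon bond forms, a carbon-nitrogen bond forms, a carbon-nitrogen bond breaks and a carbon-carbon double bond becomes a single bond; the members of its class, steps that start from one molecule, drawn from two public data sets and recomputed here, share this pattern. For the class it counts which bonds change and which of them share an atom, nothing else in the molecule; no member has more than 10 non-hydrogen atoms.

Here C1-C3 and N6-C4 are the two bonds to make, N6-C1 is the one to break, and C4-C3 drops to a single bond. The reactant is one open chain. At one end stands a methyl group on C3, and C3 is double-bonded to C4; each of these two carbons carries one hydrogen, and the drawing puts the methyl group and the nitrogen on C4 on the same side of the double bond. That nitrogen bears one hydrogen, carries no label and is bonded to N6. N6 bears a methyl group and C1, the carbon of a carboxylic acid group with its carbonyl oxygen and its hydroxyl group. At the saddle point C1, C3, C4 and N6 are the reacting atoms of a ring of four atoms. The product holds a new three-membered ring of C4, N6 and the unlabelled nitrogen. C3, outside that ring, now bears C1 with its acid group, beside the methyl group and one hydrogen, and is a stereocentre, as is C4.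

One level throughout, B3LYP-D3(BJ)/def2-SVP, gas phase, geometries and harmonic frequencies included; in this class one molecule passes through the saddle point; each barrier is taken from the minimum at the reactant end of the path. Vibrations keep half a quantum each even at absolute zero: the zero-point energy; its change on the way to the saddle point goes into the barrier. For this step the calculation gives 77.6 kcal/mol in electronic energy and 76.0 kcal/mol with zero-point energy: its correction is -1.6 kcal/mol. Among 180 steps of this class the correction runs from -3.8 kcal/mol to -1.2 kcal/mol in four cases of five, with -2.0 kcal/mol as its median; the step told here lies inside that range. The rule to carry over: electronic barrier less 2.0 kcal/mol gives the barrier with zero-point energy, within 1.8 kcal/mol for at least four in five counted steps. On this step the rule predicts 75.6 kcal/mol, the calculation finds 76.0 kcal/mol, 0.4 kcal/mol away, inside the margin.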